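Take the reaction as drawn, `CC(=O)[N-:3]/[N+:7](C)=[N:4]/C.C=CC[CH:5]=[CH2:2]>>C=CC[C@@H:5]1[N:3](C(C)=O)[N:7](C)[N:4](C)[CH2:2]1`, and start with the groups on the reacting atoms. The step drawn here, read from left to right, is a 1,3-dipolar cycloaddition of an azimine to an alkene. What do you find on the three nitrogens? In `C/[N:4]=[N+:7](\C)[N-:3]C(C)=O` the chain runs N3, N7, N4. N3 bears the acetyl group and the formal negative charge, N7 bears a methyl group and the formal positive charge, and N4 bears a methyl group and is double-bonded to N7. And the other partner? In `C=CC[CH:5]=[CH2:2]` the reacting double bond is C2-C5: C2 is a methylene end, and C5 bears one hydrogen and the allyl group. Which bonds change? N4-C2 forms and N3-C5 forms, while N4-N7 drops to a single bond and C2-C5 drops to a single bond. What is new in the product, `C=CC[C@H:5]1[CH2:2][N:4](C)[N:7](C)[N:3]1C(C)=O`? You now have a five-membered ring of three nitrogens and two carbons, both formal charges are gone, and C5 is a stereocentre bearing the allyl group. Both barriers count from the separated molecules, at B3LYP-D3(BJ)/def2-SVP in the gas phase, with geometries and harmonic frequencies of that level; in this class two molecules meet at the saddle point. At absolute zero the vibrations still hold energy, the zero-point energy; its change up to the saddle point corrects the electronic barrier. With zero-point energy the barrier of this step reads 7.7 kcal/mol, in electronic energy 6.1 kcal/mol: they differ by the correction, +1.6 kcal/mol. +1.6 kcal/mol is the median correction over 198 of the class's steps, and +1.2 kcal/mol to +2.0 kcal/mol holds four in five of them; the step told here lies inside that range. Adding 1.6 kcal/mol to the electronic barrier of each of these steps gave the one with zero-point energy to within 0.4 kcal/mol in at least four cases in five: the margin to keep. Here: 6.1 kcal/mol plus 1.6 kcal/mol makes 7.7 kcal/mol, against 7.7 kcal/mol computed: 0.0 kcal/mol apart, inside the margin.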